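The forecaster saw the structures and the bonds that change, and it saw no number from any calculation: no energy, no length, no charge. The step as drawn is `COC[C:7](=[CH2:9])[CH2:3][O:2][C:4]#[N:8]>>COC[C:7]([CH2:9][N:8]=[C:4]=[O:2])=[CH2:3]`. Reading the left side, C3 carries O2, O2 carries the cyano group through C4, and C4 is triply bonded to N8. C7 holds a double bond to the methylene end C9, a single bond to C3, and the methoxymethyl group. On the right side, N8 is bonded to C9, C4 sits between N8 and O2 in the isocyanate group, C4-N8 has dropped from triple to double, O2-C4 has risen from single to double, and the carbon-carbon double bond now joins C7 and C3. N8-C9 forms and O2-C3 breaks.

As drawn, from left to right, this step is a [3,3]-sigmatropic rearrangement of an allylic cyanate or thiocyanate to an isocyanate or isothiocyanate.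

The forecaster pictured one cyclic shift of electrons around the ring of six reacting atoms. It reasoned that the cumulated isocyanate was much more stable than the cyanate. The forecaster concluded that the step should be strongly downhill. A step with that driving force should have a transition state resembling the reactant. The carbon-oxygen bond should be only modestly stretched there, and the forming carbon-nitrogen bond should still be long. The forecaster argued that the oxygen lowered the cost of breaking its bond to C3. The forecaster judged that the methoxymethyl group should neither speed nor slow the shift noticeably. The forecaster concluded that the transition state should be early, and it guessed a free-energy barrier and a distance for each of the two changing bonds.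

Now to the calculation, starting with the saddle point, which it locates with a single imaginary frequency of 293i cm-1. On the oxygen side, the starting structure has O2-C3 at 1.47 Å at the reactant end of the path. The optimised saddle point has O2-C3 at 2.04 Å at the transition state. The forecast of 1.95 Å for O2-C3 was 0.09 Å too short, which counts as a hit. On the nitrogen side, the finished isocyanate holds N8-C9 at 1.45 Å at the product end of the path. The saddle point has N8-C9 at 2.43 Å at the transition state. The forecast of 2.25 Å for N8-C9 was 0.18 Å too short. Next, how the two bonds share the motion over the top: of the stretching of the two forming and breaking bonds in the imaginary mode, O2-C3 makes up 55%.

Lengths give one reading of the saddle point. For a second reading, bond orders are Wiberg bond orders in the IAO basis and charges are IAO charges, at B3LYP-D3(BJ)/def2-SVP. The two drawn changes stand at N8-C9 with a bond order of 0.19 at the transition state and O2-C3 with a bond order of 0.34. The oxygen-to-nitrogen side of the ring shows C4-O2 with a bond order of 1.52 and N8-C4 with a bond order of 2.37. The three-carbon side carries C3-C7 with a bond order of 1.39 and C7-C9 with a bond order of 1.54.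

For the oxygen, the reactant has O2 with a charge of -0.29 e at the reactant end of the path and the saddle point has O2 with a charge of -0.38 e at the transition state. For the methylene end, the reactant has C9 with a charge of -0.27 e at the reactant end of the path and the saddle point has C9 with a charge of -0.15 e at the transition state.

Set against where each bond starts and ends, N8-C9 has made 19% of its change in bond order, while O2-C3 has made 60% of its change in bond order. On average the two forming and breaking bonds stand at 40% of their change in bond order, with a synchronicity of 0.48 at the transition state. O2-C3 is further along than N8-C9 at the transition state. As for the route between the two ends, the path has a single stage. On where the saddle point sits along that route, the blind forecast that the transition state would be early holds: the transition state is early.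

That leaves the energy of the step. Energies are given in free energy (low modes after Grimme, 1 M) at ωB97M-V/def2-TZVP//B3LYP-D3(BJ)/def2-SVP in the gas phase and a barrier is counted from the minimum at the reactant end of the path, unless something else is named. Between reactant and product, the calculation gives a reaction energy that comes to -27.6 kcal/mol between the minima at the two ends of the path, in free energy (low modes after Grimme, 1 M) at ωB97M-V/def2-TZVP//B3LYP-D3(BJ)/def2-SVP in the gas phase. The climb to the saddle point comes out as a 19.6 kcal/mol barrier above the minimum at the reactant end of the path, in free energy (low modes after Grimme, 1 M) at ωB97M-V/def2-TZVP//B3LYP-D3(BJ)/def2-SVP in the gas phase. The blind forecast of 24.0 kcal/mol for the barrier in free energy (low modes after Grimme, 1 M) above the minimum at the reactant end of the path at ωB97M-V/def2-TZVP//B3LYP-D3(BJ)/def2-SVP in the gas phase was 4.4 kcal/mol too high.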